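The reacting atoms are the two carbons of a terminal alkyne, with a methylene group next to them, and the sulfur and oxygen of a sulfenic acid, with a methyl group on the sulfur: `COc1ccccc1C[C:9]#[CH:6].C[S:7][OH:8]>>COc1ccccc1C/[CH:9]=[CH:6]/[S@@:7](C)=[O:8]`. The step drawn here, read from left to right, is a syn addition of a sulfenic acid to an alkyne over five centres, giving the vinyl sulfoxide. In the alkyne `[CH:6]#[C:9]Cc1ccccc1OC`, C6 is the terminal carbon and carries one hydrogen, while C9 carries the methylene group. That methylene group is attached to a benzene ring, and the ring carbon beside the point of attachment bears a methoxy group. In `C[S:7][OH:8]`, S7 is bonded to its methyl group and to O8, and O8 carries H8. H8 passes from O8 to C9: the O8-H8 bond breaks and the C9-H8 bond forms. At the terminal carbon, the C6-S7 bond forms. C9-C6 is a triple bond in the alkyne and a double bond in `COc1ccccc1C/[CH:9]=[CH:6]/[S@@:7](C)=[O:8]`. In that product, S7 carries the methyl group, C6 and O8, with the sulfur-oxygen bond drawn double. Across C9-C6, H8 and S7 stand on the same side, and the methylene group stands trans to S7. Every structure stays as optimised in the gas phase; a solvent model changes the energy alone; each barrier stands above the separated molecules; every barrier here is an electronic energy at B3LYP-D3(BJ)/def2-SVP. For this step the calculation gives a barrier of 8.1 kcal/mol in the gas phase and of 10.5 kcal/mol in a conductor-like polarizable continuum model of toluene; that makes a shift of +2.4 kcal/mol. With 338 steps of this class counted, the shifts centre on a median of +1.8 kcal/mol, with eight of ten inside +1.4 kcal/mol to +2.1 kcal/mol; this step belongs to those counted and lies above that span. If a further step of this class is in question, add 1.8 kcal/mol to its barrier in the gas phase to estimate the one in the conductor-like model of toluene, the margin being 0.4 kcal/mol (so far does the span reach from its median); such a margin leaves the continuum model's own error aside. Worked through for this step, 8.1 kcal/mol plus 1.8 kcal/mol equals 9.9 kcal/mol; the barrier computed in the conductor-like model of toluene is 10.5 kcal/mol; the gap, 0.6 kcal/mol, lies outside the margin; with nothing added the gap would be 2.4 kcal/mol.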